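How much does the computed barrier of this step depend on the kind of calculation, and what do I allow for on a next step like it?

Good question, and we begin with the groups on the drawn atoms of `C[c:8]1[cH:7]o[c:3](O)[c:1]1N>>C[C:8]1=[C:1](N)[C:3]2(O)O[CH:7]21`. C3 carries a hydroxy group, and C1, its neighbour in the ring, carries an amino group. C8 carries a methyl group, and C7 carries one hydrogen. The ring oxygen has no label; it joins C3 to C7. Count the atoms on both sides of the arrow and they are the same, so this step is an isomerisation of one molecule. Its class: steps of two public data sets, computed anew, in which bonds between the same elements form, break and change their order in the same pattern.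

The reactant, `C[c:8]1[cH:7]o[c:3](O)[c:1]1N`, is a furan with three substituents: a five-membered ring of four carbons and one oxygen. Draw it with alternating bonds, and C3-C1 and C8-C7 are the double bonds, with the single bond C1-C8 between them. Now read across the arrow. One bond forms, C3-C7, between the two carbons that flank the ring oxygen. No bond breaks, and the ring oxygen keeps both of its carbon neighbours. C3-C1 drops to a single bond. C8-C7 drops to a single bond as well. C1-C8 rises to a double bond.

The product, `C[C:8]1=[C:1](N)[C:3]2(O)O[CH:7]12`, is bicyclic. New in it are a three-membered ring of two carbons and the oxygen and a four-membered ring of carbons alone, and the two rings share one bond. That shared bond is C3-C7. C3 now bears the hydroxy group, the oxygen, C1 and C7, and C7 bears its hydrogen, the oxygen, C3 and C8. The amino group on C1 and the methyl group on C8 stand at the two ends of the new double bond.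

The geometries come from B3LYP-D3(BJ)/def2-SVP; the barriers, electronic energies in the gas phase, count from the minimum at the reactant end of the path. -1.6 kcal/mol: by so much this step's barrier moves from M06-2X/def2-TZVP, 90.4 kcal/mol, to ωB97M-V/def2-TZVP, 88.8 kcal/mol. That move has a median of -1.2 kcal/mol in its class (59 steps computed alike) and runs from -2.1 kcal/mol to -0.6 kcal/mol in eight of ten: this step lies inside that span. In eight of ten or more of these steps the class's median, added to the barrier at M06-2X/def2-TZVP, gave the barrier at ωB97M-V/def2-TZVP to within 0.9 kcal/mol: on a next step of the class computed alike allow for that much. On this step itself 90.4 kcal/mol with the median added gives 89.2 kcal/mol, 0.4 kcal/mol from the 88.8 kcal/mol at ωB97M-V/def2-TZVP: within that allowance; without the median added the miss is 1.6 kcal/mol; this step is one of the 59 steps counted.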